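The forecaster pictured one thing on seeing `c1ccc([C:1]#[N+:5][S-:4])cc1.Fc1cccc([C:2]#[CH:7])c1>>Fc1cccc(-[c:2]2[s:4][n:5][c:1](-c3ccccc3)[cH:7]2)c1`: a ring that would close in a single transition state. The step drawn here, read from left to right, is a 1,3-dipolar cycloaddition of a nitrile sulfide to an alkyne. Partner A is `[S-:4][N+:5]#[C:1]c1ccccc1`, which bears C1, S4 and N5, and partner B is `[CH:7]#[C:2]c1cccc(F)c1`, which bears C2 and C7. Two bonds form in the drawing, and the product holds a five-membered ring. The new bonds are C1-C7 and S4-C2. In the product C1 carries the phenyl ring and C2 the fluorophenyl ring, while C7 keeps its hydrogen.

How hard should this step be, and what should its transition state look like? The forecaster reasoned that partner A would be a high-energy, reactive dipole, and that building the new ring would make the step strongly exothermic. The forecaster concluded that these two features should keep the barrier down. A step so strongly downhill should have an early transition state, with both forming bonds still long. The forecaster argued that C1-C7 would be the shorter of the two, because it thought carbon-carbon bonds intrinsically short. It reasoned that S4-C2 would stand out farther, since the larger sulfur atom would reach farther.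

What kind of path joins the two ends? The path runs in one stage, and the transition state carries a single imaginary frequency of 373i cm-1.

How high is the climb from the complex? Unless something else is named, barriers are counted from the complex of the two partners and given in electronic energy, in the gas phase, at ωB97M-V/def2-TZVP//B3LYP-D3(BJ)/def2-SVP. The whole step brings a reaction energy of -77.5 kcal/mol at ωB97M-V/def2-TZVP//B3LYP-D3(BJ)/def2-SVP in the gas phase, in electronic energy, between the minima at the two ends of the path. The climb itself comes to a 20.2 kcal/mol barrier at ωB97M-V/def2-TZVP//B3LYP-D3(BJ)/def2-SVP in the gas phase, in electronic energy, above the complex of the two partners. The blind forecast of 15.0 kcal/mol for the barrier in electronic energy above the complex of the two partners at ωB97M-V/def2-TZVP//B3LYP-D3(BJ)/def2-SVP in the gas phase proved 5.2 kcal/mol too low.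

Where does the carbon-carbon bond stand? The optimised structures have C1-C7 at 1.44 Å at the product end of the path and C1-C7 at 2.23 Å at the transition state. The forecast of 2.25 Å for C1-C7 proved 0.02 Å too long, which counts as a hit.

And the bond to sulfur? Here the geometry comes with S4-C2 at 1.74 Å at the product end of the path and S4-C2 at 2.90 Å at the transition state. The forecast of 2.55 Å for S4-C2 proved 0.35 Å too short.

Which pair of frontier orbitals lies closer across the two partners? The gap from the HOMO of partner A to the LUMO of partner B at B3LYP-D3(BJ)/def2-SVP, 4.4 eV, is smaller than the gap from the HOMO of partner B to the LUMO of partner A at B3LYP-D3(BJ)/def2-SVP, 4.8 eV.

How much charge has crossed between the partners by the saddle point? The bond orders are of Wiberg's kind, in the IAO basis and the charges are IAO charges, at B3LYP-D3(BJ)/def2-SVP. Partner A has given up 0.05 e of charge at the transition state, and partner B has taken up 0.05 e of charge at the transition state. On the sulfur atom the calculation has -0.11 e on S4 at the reactant end of the path and then 0.03 e on S4 at the transition state.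

How far has the bonding come? The computed structure has C1-C7 with a bond order of 0.26 and S4-C2 with a bond order of 0.17. The two triple bonds of the drawing stand at C1-N5 with a bond order of 2.14 and C7-C2 with a bond order of 2.57. In the motion across the saddle point, C1-C7 makes up 83% of the stretching of the two forming bonds in the imaginary mode, and S4-C2 makes up 17% of the stretching of the two forming bonds in the imaginary mode. C1-C7 has covered 21% of the way to its product bond order at the transition state, and S4-C2 has covered 14% of the way to its product bond order. On average the two forming bonds stand at 18% of their change in bond order, with a synchronicity of 0.82 at the transition state. The blind forecast that the transition state would be early holds: the saddle point is early.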